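The reactant `C[C@@H](O)[C@@H]1[O:9][CH2:7][CH2:5]1` is an oxetane. Its ring holds O9, the methylene carbon C7 next to that oxygen, the methylene carbon C5, and a fourth ring carbon that carries a side chain with a hydroxyl group and a methyl group. C7 is bonded to O9, to C5 and to H7; C5 lies between C7 and the substituted ring carbon. In the product `C[C@@H](O)[C@H]([O+:9]=[CH-:7])[CH3:5]` the ring is gone. The bond C5-C7 breaks, the bond C7-H7 breaks, and the bond C5-H7 forms, so that C5 ends as a methyl group while C7 keeps one hydrogen and its link to O9, drawn with a formal negative charge on carbon and a formal positive charge on oxygen. The three reacting atoms C5, H7 and C7 make up a ring of three atoms at the transition state.

From the structures alone, the forecaster reasoned that the step is the reverse of an insertion of a divalent carbon into a carbon-hydrogen bond. It reasoned that lone-pair donation from the oxygen would stabilize the product but should not make up for the bonds given up. The forecaster concluded that the product should lie high above the reactant and that the barrier should lie above it again. The forecaster inferred that the transition state should look like the product and would come late. On the sequence, the forecaster argued that hydrogen transfer would run ahead in the insertion direction, so that here the carbon-carbon bond should give way before the hydrogen moves. It expected a smooth descent from a single saddle point, in one continuous stage.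

Two conventions are needed before the path can be followed. For the energies, what follows is electronic energy at B3LYP-D3(BJ)/def2-SVP in the gas phase wherever nothing else is named, with each barrier counted from the minimum at the reactant end of the path. For the bonding, charges are IAO charges and bond orders are Wiberg bond orders in the IAO basis.

What matters near the reactant end is where H7 stands between its two carbons and how long the ring bond is: the calculation gives that at 8% of the stretch of the path in which the bonds change the electronic energy at B3LYP-D3(BJ)/def2-SVP in the gas phase is 68.7 kcal/mol above the minimum at the reactant end of the path, with C5-H7 at 1.78 Å (bond order 0.06), C7-H7 at 1.11 Å (0.88), C5-C7 at 2.01 Å (0.90).

The next question is how high the top of the path is. The calculation gives a barrier of 85.9 kcal/mol in electronic energy above the minimum at the reactant end of the path at B3LYP-D3(BJ)/def2-SVP in the gas phase. On the same geometries it gives a barrier of 86.3 kcal/mol in electronic energy above the minimum at the reactant end of the path at ωB97M-V/def2-TZVP//B3LYP-D3(BJ)/def2-SVP in the gas phase. Against the estimate made from the structures, the blind forecast of 74.0 kcal/mol for the barrier in electronic energy above the minimum at the reactant end of the path at B3LYP-D3(BJ)/def2-SVP in the gas phase came out 11.9 kcal/mol too low.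

Where on the path does this top lie? By the calculation, the transition state lies at 36% of the stretch of the path in which the bonds change. On its position, the blind forecast that the transition state would be late does not hold: judged by how far the bond changes have come, the transition state is central.

Do the three bonds change one after the other? The calculation finds that C7-H7 is half changed at 37% of the stretch of the path in which the bonds change, and that C5-C7 is half changed at 39% of that stretch. On the sequence, the blind forecast that C5-C7 would change before C7-H7 along the path stays open: the calculation does not settle it.

At the product end the same three distances are to be looked at again, with H7 now on the side of C5: the calculation gives that at 100% of the stretch of the path in which the bonds change the electronic energy at B3LYP-D3(BJ)/def2-SVP in the gas phase is 68.9 kcal/mol above the minimum at the reactant end of the path, with C5-H7 at 1.10 Å (bond order 0.91), C7-H7 at 1.92 Å (0.05), C5-C7 at 2.48 Å (0.06).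

On the form of the path as a whole, the blind forecast that the path would run in one stage holds: the path has a single stage.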